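`C[C:5]([CH3:7])=[CH:3][C-:9](C)[N+:2]#[C:10]C1CCC1`

You have two bonds to make and break in this reaction, H7-C10 and H7-C7: `C[C:5]([CH3:7])=[CH:3][C-:9](C)[N+:2]#[C:10]C1CCC1>>C[C:5](=[CH2:7])/[CH:3]=[C:9](C)\[N:2]=[CH:10]\C1CCC1`. As drawn, from left to right, this step is a [1,6] shift of hydrogen from a methyl group, cis to the dipole on the far carbon of the vinyl group, to the nitrile carbon of a C-vinyl nitrile ylide, giving a 2-azatriene.

Which atom changes partner? H7 passes from C7 to C10, so H7-C7 breaks and H7-C10 forms. What sits at C7? In the reactant it bears three hydrogens, H7 among them; in the product it bears two and forms a methylene end. What else does C5 hold, beside C7 and C3? One further methyl group. Now follow the chain from that end: C7-C5 rises to a double bond, C5-C3 drops to a single bond, and C3-C9 rises to a double bond. Where are the formal charges? C9, which also carries a methyl group, has the negative one, and N2 has the positive one. The product has neither. And C10? In the reactant it has a triple bond and a cyclobutyl group, a ring of four carbons. In the product that triple bond is drawn as a double bond, and C10 carries the former H7 as well.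

A solvent model enters by single points alone, on the geometries optimised in the gas phase; each barrier stands above the reactant at its lowest located minimum; all barriers rest on electronic energies from B3LYP-D3(BJ)/def2-SVP. This step's barrier is 11.4 kcal/mol in the gas phase and 12.5 kcal/mol in a conductor-like polarizable continuum model of acetonitrile: the change of medium shifts the barrier by +1.1 kcal/mol. Across the 166 steps counted in this class, a median shift of +1.2 kcal/mol is found, and a span of +0.8 kcal/mol to +1.5 kcal/mol for eight of ten; this step, itself not counted, lies within that span. With a further step of the class in view, the class's rule gives that step's barrier in the conductor-like model of acetonitrile as the one in the gas phase plus 1.2 kcal/mol, the margin being 0.4 kcal/mol, the span's greatest distance from the median; that margin is on the change of medium alone. Taking this step as the case, 11.4 kcal/mol plus 1.2 kcal/mol is 12.6 kcal/mol; computed in the conductor-like model of acetonitrile, the barrier is 12.5 kcal/mol, a distance of 0.1 kcal/mol, inside the margin; without the 1.2 kcal/mol of the rule the gap is 1.1 kcal/mol.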